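Start with the drawing: `N(CCN1CCCCC1)C(c1cc(Br)c[n:4]c1)=O.[CH3:2][Br:6]>>[CH3:2][n+:4]1cc(Br)cc(C(NCCN2CCCCC2)=O)c1.[Br-:6]`. In the substrate N4 is a ring nitrogen with nothing attached beyond its two ring neighbours, and both of those ring carbons carry hydrogen alone. The bromine and the amide group stand one ring atom beyond them, on either side of N4, and the side chain of the amide ends in a second, saturated nitrogen ring. In the bromomethane C2 is a methyl carbon with Br6 on it. Across the arrow N4-C2 forms and C2-Br6 breaks; the product ring bears the methyl group and a formal positive charge on N4, beside a bromide ion.

The drawing shows a displacement of halide from an alkyl halide by a pyridine-type nitrogen.

How high is the barrier for this step? And which number deserves that name, given that both the kind of energy and the zero can be chosen? To put a figure on it, barriers count from the isolated molecules, as gas-phase electronic energy, if nothing else is said. The neural network potential OrbMol v2 provided both energies and geometries. The computation finds a barrier of 30.0 kcal/mol above the separated molecules, in electronic energy. The path began from a single initial conformer.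

Next comes the kind of energy, and what the vibrations do to that figure. The treatment of low modes after Grimme gives each vibration an entropy between that of a harmonic oscillator and that of a free rotor, closer to the rotor the softer the vibration, while zero-point energy and enthalpy stay harmonic. With that treatment the saddle point carries a barrier of 42.1 kcal/mol above the separated molecules, in free energy (1 atm, 298 K, low modes after Grimme). Put as a shift, free energy in place of electronic energy raises the barrier from the separate molecules by 12.1 kcal/mol.

From where is the barrier counted? The substrate and the bromomethane can be taken apart from each other, or held as one unit of two partners. This second zero gives a barrier of 32.3 kcal/mol above the complex of the two partners, in electronic energy. The electronic barrier is 2.3 kcal/mol higher from the complex of both partners than from the isolated molecules. The free-energy counterpart is a barrier of 34.7 kcal/mol above the complex of the two partners, in free energy. The potential imitates ωB97M-V with def2-TZVPD.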